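Look first at what the forecaster had in front of it: the structures, the bonds that change and the question asked, and not one number from the calculation. You get the same view now: `c12ccccc2c(Cc2ccccc2)c([c:5](n1)[O-:9])N.C=C[CH2:2][Br:4]>>c1ccc2n[c:5]([O:9][CH2:2]C=C)c(N)c(Cc3ccccc3)c2c1.[Br-:4]`. The drawing shows a substitution of halide by an aryloxide. What can you read off the drawing? O9 is bonded to C5 of the ring system and bears the negative charge. C2 is the methylene carbon of the allyl bromide and carries Br4. In the products O9-C2 is a new bond and Br4 stands alone as bromide. The amino group and the benzyl group take part in none of the bonds that form or break.

What would you reason from there? The forecaster pictured O9 attacking C2 from the back with bromide leaving on the opposite side. The forecaster reasoned that the anion's charge would be shared over O9, the ring nitrogen and the ring framework. O9 should then be softer and less basic than a simple alkoxide oxygen. The adjacent amino group should make that oxygen slightly more nucleophilic, while the remote benzyl group should matter little. The neighbouring double bond was thought to lower the barrier by conjugating with C2 in the transition structure. Bromide should be a good leaving group. The forecaster concluded that these factors would keep the barrier down. The forecaster expected a stretched C2-Br4 bond at the saddle point. The forecaster reasoned that a weakly basic oxygen would leave O9-C2 long there.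

Turn now to the calculation, where the zero is the complex of both partners, with gas-phase electronic energy, where nothing else is named. A neural network potential named OrbMol v2 supplied energies and structures. How high is the climb? The computation yields a 13.7 kcal/mol barrier. The blind guess of 11.0 kcal/mol for the barrier ended up 2.7 kcal/mol too low. The path began from a single starting conformer.

What does the saddle point look like? Its geometry has O9-C2-Br4 at 166° at the transition state. Charges and Wiberg bond orders were computed with GFN2-xTB. In those terms you see an O9-C2 bond order of 0.28 in the transition structure, a C2-Br4 bond order of 0.47 and a C5-O9 bond order of 1.36.

Now the lengths, and the bond that forms comes up for you to check. Compare an O9-C2 distance of 1.43 Å at the path's product end with O9-C2 measuring 2.08 Å in the transition state. The guess of 2.05 Å for O9-C2 came out 0.03 Å too short. And the bond that breaks? Compare a C2-Br4 distance of 1.98 Å at the path's reactant end with C2-Br4 at 2.48 Å at the saddle point. The guess of 2.35 Å for C2-Br4 turned out 0.13 Å too short. The potential was fitted to ωB97M-V in def2-TZVPD.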